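Reading the drawing from the silicon end: `N#C/[CH:4]=[CH:2]/[CH2:6][Si:8](F)(F)F>>N#C[C@@H:4]([CH:2]=[CH2:6])[Si:8](F)(F)F`. Si8 carries three fluorines and one carbon, the methylene carbon C6. C6 is joined to C2, and C2 is joined by a double bond to C4, which bears the cyano group and one hydrogen. The starting molecule is a chain of three carbons, C6, C2 and C4, with the trifluorosilyl group at one end and the cyano group at the other. C2, in the middle, carries one hydrogen and no other group. In this reaction the trifluorosilyl group moves from one end of the chain to the other: Si8-C6 breaks and Si8-C4 forms in the same step. C6-C2 rises to a double bond, and C2-C4 drops to a single bond. The product is new at both ends of the chain: C6 is now a bare methylene end, and C4 bears silicon beside its cyano group and its hydrogen. The four different groups on C4 make it a new stereocentre, drawn as a single mirror form.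

Of this reaction's class 34 reactions are computed by us and summarised on a card (the numbers of one class's reactions, counted together); each is, as drawn, a 1,3-silyl shift of an allylsilane; without exception they start from an allylsilane with an (E) group at position 3 and three fluorines on silicon. Electronic energies throughout, at ωB97M-V/def2-TZVP//B3LYP-D3(BJ)/def2-SVP in the gas phase; barriers are measured from the minimum at the reactant end of the path. Half of the card's barriers lie under 47.0 kcal/mol, half over it; the middle eight tenths reach from 44.6 kcal/mol to 50.2 kcal/mol. Tried on its own members, each left out in turn, the median of the others misses the calculated barrier by 1.5 kcal/mol on the mean; 71% of these estimates lie within two kcal/mol. Made without this reaction, the estimate is 47.0 kcal/mol. For this reaction the calculation gives a barrier of 47.0 kcal/mol. That lies inside the span of the card's middle eight tenths. The estimate meets the calculated barrier to the tenth; the card's mean error is 1.5 kcal/mol. At the saddle point, the card has Si8-C4 between 2.14 Å and 2.20 Å in eight of ten reactions and estimates 2.18 Å; calculated: 2.21 Å; the card has Si8-C6 between 2.15 Å and 2.23 Å in eight of ten reactions and estimates 2.21 Å; calculated: 2.23 Å.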